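The forecaster saw only the structures, the bonds that change, the level and the medium. What lay out of its sight was every number of the calculation. The reaction as drawn is `FC(F)[CH2:4][OH:9].COC(=O)OC[C:3](C)=[O:8]>>FC(F)[CH:4]=[O:9].COC(=O)OC[C@H:3](C)[OH:8]`. As drawn, from left to right, this step is an uncatalysed transfer of two hydrogens from an alcohol to a carbonyl group. Partner A is `[OH:9][CH2:4]C(F)F`, which bears O9, C4, H4 and H9, and partner B is `COC(=O)OC[C:3](C)=[O:8]`, which bears C3 and O8.

On partner A, C4 carries O9, H4, a second hydrogen and a difluoromethyl group. On partner B, C3 carries O8, a methyl group and a methylene that leads through an oxygen to a carbonate. The H4-C4 and O9-H9 bonds break, and the H4-C3 and H9-O8 bonds form. C4-O9 rises to a double bond and C3-O8 drops to a single bond.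

The forecaster reasoned that the difluoromethyl group would pull electron density away from C4. It judged that H4 would then be a poor hydride donor. The forecaster thought that the aldehyde made on that side would be a destabilised carbonyl. It concluded that trading a ketone and a primary alcohol for a fluorinated aldehyde and a secondary alcohol should cost energy. From that cost the forecaster expected a late transition state. The move of H9 should be the easier part. The forecaster thought that the fluorines would make O9 acidic. It expected both O9-H9 and H4-C4 to be stretched at the saddle point, since moving H4 between two carbons without a metal would demand a large distortion. The forecaster argued that the poor donor and the energy cost should place the barrier toward the upper end of the range for transfers of this kind.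

The opening question is how far H4 stands from C4 at the saddle point. The path opens with an H4-C4 distance of 1.10 Å at the reactant end of the path and comes to an H4-C4 distance of 1.32 Å at the transition state. The forecast of 1.38 Å for H4-C4 was 0.06 Å too long, which counts as a hit. The same question goes to the other bond that breaks. The O9-H9 bond shows an O9-H9 distance of 0.97 Å at the reactant end of the path, then an O9-H9 distance of 1.25 Å at the transition state. The forecast of 1.18 Å for O9-H9 was 0.07 Å too short, which counts as a hit.

What of the bonds that must form? The transition state has an H4-C3 distance of 1.36 Å and an H9-O8 distance of 1.15 Å. The path closes with an H4-C3 distance of 1.10 Å at the product end of the path and an H9-O8 distance of 0.97 Å.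

A length alone leaves open how much bonding remains, so a second measure is needed. The bond orders are of Wiberg's kind, in the IAO basis and the charges are IAO charges, at B3LYP-D3(BJ)/def2-SVP. The bond order of O9-H9 at the transition state, 0.38, is smaller than that of H4-C4, 0.48. The forming bonds show an H4-C3 bond order of 0.44 at the transition state and an H9-O8 bond order of 0.49. The two carbon-oxygen bonds stand at a C4-O9 bond order of 1.34 and a C3-O8 bond order of 1.27.

Where on the path does the saddle point stand, then? The four forming and breaking bonds have made 51% of their change in bond order on average, with a synchronicity of 0.96 at the transition state. The blind forecast that the transition state would be late does not hold: this is a central transition state. For the two pairs of bonds that share a hydrogen, H4-C4 and H4-C3 are about equally far along at the transition state, and H9-O8 and O9-H9 are about equally far along at the transition state. The path runs in one stage.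

Does charge cross between the molecules on the way up? Partner A has given up 0.16 e of charge at the transition state, and partner B has taken up 0.16 e of charge at the transition state. Between the frontier orbitals, the gap from the HOMO of partner B to the LUMO of partner A at B3LYP-D3(BJ)/def2-SVP, 8.4 eV, is larger than the gap from the HOMO of partner A to the LUMO of partner B at B3LYP-D3(BJ)/def2-SVP, 7.2 eV.

That leaves the energy. Unless something else is named, an energy here is an electronic energy at ωB97M-V/def2-TZVP on geometries from B3LYP-D3(BJ)/def2-SVP in the gas phase and a barrier is counted from the separated molecules. How does the product side stand against the reactant side? The step carries a 9.0 kcal/mol reaction energy at ωB97M-V/def2-TZVP//B3LYP-D3(BJ)/def2-SVP in the gas phase, in electronic energy, between the separate, relaxed molecules of the two sides. And the saddle point itself? The climb comes out as a 32.3 kcal/mol barrier at ωB97M-V/def2-TZVP//B3LYP-D3(BJ)/def2-SVP in the gas phase, in electronic energy, above the separated molecules. The blind forecast of 44.0 kcal/mol for the barrier in electronic energy above the separated molecules at ωB97M-V/def2-TZVP//B3LYP-D3(BJ)/def2-SVP in the gas phase was 11.7 kcal/mol too high.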